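Question: for the rearrangement `CN(C)/[CH:5]=[CH:3]\[O:2][CH2:1]/[CH:6]=[CH:8]/C>>CN(C)[C@@H:5]([C@H:8](C)[CH:6]=[CH2:1])[CH:3]=[O:2]`, follow the changing bonds along the computed path and state where the transition state lies, in which order the bonds change, and how high the barrier is.

Start with the groups on the reacting atoms of `CN(C)/[CH:5]=[CH:3]\[O:2][CH2:1]/[CH:6]=[CH:8]/C`. C5 carries the dimethylamino group and is joined to C3 by a double bond. C3 is bonded to the ether oxygen O2. O2 holds the methylene carbon C1. C1 is attached to C6, and C6 is joined by a double bond to C8, which bears a methyl group. The chain C5, C3, O2, C1, C6, C8 therefore has its two ends at C5 and C8.

The product `CN(C)[C@@H:5]([C@H:8](C)[CH:6]=[CH2:1])[CH:3]=[O:2]` tells which bonds change. C5-C8 forms. O2-C1 breaks. C3-O2 rises to a double bond and gives the aldehyde group, and C1-C6 rises to a double bond and gives the vinyl group. C5-C3 drops to a single bond, and C6-C8 drops to a single bond. C5 and C8 both become stereocentres. At the transition state the reacting atoms form a ring of six atoms, and its shape is a boat.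

Three things are open. Where on the path does the transition state come? Do C5-C8 and O2-C1 change together or one after the other? How high is the barrier?

Two conventions are needed for the walk along the path: by bond order is meant the Wiberg bond order in the IAO basis, by charge the IAO charge, and barriers are counted from the minimum at the reactant end of the path; unless something else is named they are given in electronic energy, in the gas phase, at B3LYP-D3(BJ)/def2-SVP.

The place to look at near the reactant end is the pair of carbon ends C5 and C8 on one side and the ether link on the other. In the calculation, 25% into the stretch of the path in which the bonds change, the electronic energy at B3LYP-D3(BJ)/def2-SVP in the gas phase stands at 20.7 kcal/mol above the minimum at the reactant end of the path; C5-C8 is 2.77 Å long (bond order 0.11), O2-C1 is 2.02 Å long (0.40).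

Where does the top of the path stand relative to this point? The computed profile shows that the transition state comes at 31% of the stretch of the path in which the bonds change.

Beyond the top, the same two distances are the ones to watch, now with an eye on what remains between oxygen and the methylene carbon. 75% into the stretch of the path in which the bonds change, the electronic energy at B3LYP-D3(BJ)/def2-SVP in the gas phase stands at 12.9 kcal/mol above the minimum at the reactant end of the path; C5-C8 is 2.11 Å long (bond order 0.52), O2-C1 is 2.72 Å long (0.03).

As for the sequence of the two bond changes, along the path C5-C8 lags behind O2-C1.

What remains is the height of the climb. The path's own level gives a barrier of 21.0 kcal/mol in electronic energy above the minimum at the reactant end of the path at B3LYP-D3(BJ)/def2-SVP in the gas phase. A single-point energy on the same geometries yields a barrier of 32.3 kcal/mol in electronic energy above the minimum at the reactant end of the path at ωB97M-V/def2-TZVP//B3LYP-D3(BJ)/def2-SVP in the gas phase.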